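`CC[C@@:6]1(c2ccc(F)cc2)[CH2:8][C:7](=O)[O:4]1`

An ethyl group and a para-fluorophenyl group sit on C6 in `CC[C@@:6]1(c2ccc(F)cc2)[CH2:8][C:7](=O)[O:4]1>>CC[C:6](c1ccc(F)cc1)=[O:4].O=[C:7]=[CH2:8]`. Next to C6 stands C8, a methylene carbon with two hydrogens, and next to C8 stands C7, which carries a carbonyl oxygen. The step drawn here, read from left to right, is a [2+2] cycloreversion of a beta-lactone to a ketene and a carbonyl compound.

What does the reactant consist of? It holds two rings: a four-membered lactone ring and the benzene ring of the aryl group. Going round the lactone ring, C6 is joined to C8, C8 to C7, C7 to O4, and O4 back to C6. C6 bears four different groups and no hydrogen, and it is a stereocentre as drawn.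

Which bonds of the lactone ring are lost? Two bonds break, on opposite sides of the ring. C8-C6 breaks, and O4-C7 breaks.

What happens to the other two ring bonds? Both remain, and each gains order. C8-C7 rises to a double bond, and C6-O4 rises to a double bond.

Does anything change outside the ring? The ethyl group, the aryl ring with its fluorine and the carbonyl oxygen on C7 keep all their bonds, and none of their bonds stands among those that change.

What is new in the products? Two separate molecules now stand where there was one. The ketone `CC[C:6](c1ccc(F)cc1)=[O:4]` has O4 as its carbonyl oxygen, and C6 is no longer a stereocentre. The ketene `O=[C:7]=[CH2:8]` has a carbon-carbon double bond next to the carbonyl group it kept.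

Both barriers are electronic energies in the gas phase, counted from the reactant at its lowest located minimum, on geometries from B3LYP-D3(BJ)/def2-SVP. This step's barrier is 47.5 kcal/mol at B3LYP-D3(BJ)/def2-SVP and 54.3 kcal/mol at ωB97M-V/def2-TZVP: it moves by +6.8 kcal/mol. Of its class 161 steps are computed alike: for them that move has a median of +5.4 kcal/mol, and eight of ten lie between +3.5 kcal/mol and +7.9 kcal/mol: this step lies inside that span. A next step of this class computed alike: its barrier at B3LYP-D3(BJ)/def2-SVP plus the class's median, give or take 2.5 kcal/mol, is what to expect at ωB97M-V/def2-TZVP: it held in eight of ten or more of these steps. On this step itself 47.5 kcal/mol with the median added gives 52.9 kcal/mol, 1.4 kcal/mol from the 54.3 kcal/mol at ωB97M-V/def2-TZVP: within that allowance.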